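`CC[N+:3](=[CH2:9])[O-:6].CO[C:1](C)=[CH2:8]`

I look at the reacting atoms as drawn. C1 carries a methyl group and a methoxy group, and it is double-bonded to C8. C8 is a methylene end. In the other molecule, C9 is a methylene end double-bonded to N3. N3 bears an ethyl group and O6, with a formal plus charge on N3 and a formal minus charge on O6. I write the step out: `CC[N+:3](=[CH2:9])[O-:6].CO[C:1](C)=[CH2:8]>>CC[N:3]1[CH2:9][CH2:8][C@@:1](C)(OC)[O:6]1`. C9-C8 forms and O6-C1 forms. C9-N3 drops to a single bond and C8-C1 drops to a single bond. A five-membered ring closes, with N3, C9, C8, C1 and O6 in it. The step drawn here, read from left to right, is a 1,3-dipolar cycloaddition of a nitrone to an alkene.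

How high is the climb? The forecaster expected the methoxy group to lower the barrier a bit. It reasoned that the new quaternary carbon and the lost conjugation of the methoxy group would push the other way. And how much energy comes back? The forecaster reasoned that two pi bonds become two sigma bonds and that a ring forms. It expected a strongly exothermic step. It expected the lost conjugation and the quaternary carbon to trim that gain slightly.

Now I need a number. The level is ωB97M-V/def2-TZVP//B3LYP-D3(BJ)/def2-SVP in the gas phase, the energies are given in electronic energy and a barrier is counted from the separated molecules, unless something else is named. The climb comes out as a 15.2 kcal/mol barrier above the separated molecules, in electronic energy at ωB97M-V/def2-TZVP//B3LYP-D3(BJ)/def2-SVP in the gas phase. The blind forecast of 12.0 kcal/mol for the barrier in electronic energy above the separated molecules at ωB97M-V/def2-TZVP//B3LYP-D3(BJ)/def2-SVP in the gas phase came out 3.2 kcal/mol too low.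

I take that bare electronic value as my reference and move one term at a time. Zero-point energy comes next, and the calculation has a 16.7 kcal/mol barrier above the separated molecules, in electronic energy with zero-point energy at ωB97M-V/def2-TZVP//B3LYP-D3(BJ)/def2-SVP in the gas phase. The enthalpy of activation is the enthalpy difference between the saddle point and the separated molecules, which means the electronic energy with zero-point and thermal terms included. For that quantity I write down a 16.0 kcal/mol barrier above the separated molecules, in enthalpy at ωB97M-V/def2-TZVP//B3LYP-D3(BJ)/def2-SVP in the gas phase. Free energy is the next term, and the harmonic treatment gives a 29.8 kcal/mol barrier above the separated molecules, in free energy (harmonic, 1 atm) at ωB97M-V/def2-TZVP//B3LYP-D3(BJ)/def2-SVP in the gas phase. The low modes get their own treatment, and I land on a 30.1 kcal/mol barrier above the separated molecules, in free energy (low modes after Grimme, 1 atm) at ωB97M-V/def2-TZVP//B3LYP-D3(BJ)/def2-SVP in the gas phase. The standard state is the last thing to settle. The harmonic treatment now stands at a 28.0 kcal/mol barrier above the separated molecules, in free energy (harmonic, 1 M) at ωB97M-V/def2-TZVP//B3LYP-D3(BJ)/def2-SVP in the gas phase. The low-mode treatment stands at a 28.2 kcal/mol barrier above the separated molecules, in free energy (low modes after Grimme, 1 M) at ωB97M-V/def2-TZVP//B3LYP-D3(BJ)/def2-SVP in the gas phase.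

Now I turn to where the step leads. The path ends with a reaction energy that comes to -31.4 kcal/mol between the minima at the two ends of the path, in electronic energy at ωB97M-V/def2-TZVP//B3LYP-D3(BJ)/def2-SVP in the gas phase. The geometry level has a reaction energy that comes to -25.8 kcal/mol between the minima at the two ends of the path, in electronic energy at B3LYP-D3(BJ)/def2-SVP in the gas phase. The separated molecules give a reaction energy that comes to -37.3 kcal/mol between the separate, relaxed molecules of the two sides, in electronic energy at ωB97M-V/def2-TZVP//B3LYP-D3(BJ)/def2-SVP in the gas phase. The blind forecast of -30.0 kcal/mol for the reaction energy in electronic energy between the separate, relaxed molecules of the two sides at ωB97M-V/def2-TZVP//B3LYP-D3(BJ)/def2-SVP in the gas phase came out 7.3 kcal/mol too high.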